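Read from the structures in `CC(C)(OC(F)(F)F)[C:4]#[CH:8].Cl[B:3](Cl)[Cl:5]>>CC(C)(OC(F)(F)F)/[C:4](=[CH:8]/[Cl:5])[B:3](Cl)Cl`, C4 is the internal carbon of the triple bond and carries a quaternary carbon bearing two methyl groups and a trifluoromethoxy group, while C8 is the terminal carbon and carries one hydrogen. The partner is boron trichloride, in which B3 bears three chlorine atoms, and one of these is labelled Cl5. The step drawn here, read from left to right, is a haloboration of an alkyne, boron and the halogen adding to one side over four centres. Two bonds form between the molecules: C4-B3 joins the internal alkyne carbon to boron, and C8-Cl5 joins the terminal carbon to the labelled chlorine. One bond breaks, B3-Cl5, which takes that chlorine off boron. The triple bond C4-C8 is drawn as a double bond in the product. In the product, C4 bears the dichloroboryl group beside the quaternary carbon, C8 bears Cl5 beside its hydrogen, and the drawing places B3 and Cl5 on the same side of the double bond. Electronic energies in the gas phase, barriers from the separated molecules; both levels on geometries from B3LYP-D3(BJ)/def2-SVP. Between B3LYP-D3(BJ)/def2-SVP and B3LYP-D3(BJ)/def2-TZVP this step's barrier moves by +5.6 kcal/mol: from 12.6 kcal/mol to 18.2 kcal/mol. Among the 87 steps of its class computed alike the median move is +4.1 kcal/mol; between +2.8 kcal/mol and +5.2 kcal/mol lie eight of ten: this step lies over the upper end of that span. Add the class's median to a barrier at B3LYP-D3(BJ)/def2-SVP: in eight of ten or more of these steps the sum lay within 1.3 kcal/mol of the barrier at B3LYP-D3(BJ)/def2-TZVP; on a next step of the class allow for as much. With no median added, this step's two barriers, 12.6 kcal/mol and 18.2 kcal/mol, are 5.6 kcal/mol apart; with the median added the sum reads 16.7 kcal/mol and misses by 1.5 kcal/mol: outside the allowance. This step is itself among the 87 steps counted.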